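`CC(C)[S@@:3]([CH2:7][CH:9]=[CH2:4])=[N:8]C(=O)CC#N`

In the reactant as drawn, sulfur S3 carries an isopropyl group, an allyl chain and a double bond to N8. The allyl chain is attached through its methylene carbon C7 and runs on through C9 to the terminal alkene carbon C4. N8 bears a cyanoacetyl group, so a carbonyl stands directly next to the nitrogen. The reaction as drawn is `CC(C)[S@@:3]([CH2:7][CH:9]=[CH2:4])=[N:8]C(=O)CC#N>>CC(C)[S:3][N:8](C(=O)CC#N)[CH2:4][CH:9]=[CH2:7]`. As drawn, from left to right, this step is a [2,3] rearrangement of an allyl sulfilimine to an N-allyl sulfenamide.

The drawing fixes which bonds are involved. The C4-N8 bond forms and the C7-S3 bond breaks, while C9-C7 rises to a double bond and C4-C9 drops to a single bond. Sulfur and nitrogen stay joined, by a single bond as drawn. The isopropyl group on S3 and the cyanoacetyl group on N8 appear unchanged on both sides of the arrow.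

From the structures alone, one would expect a single cyclic transition state and no intermediate, so the path should run in one stage. The forecaster reasoned that the product should be considerably more stable than the reactant. It concluded that so downhill a reaction should have an early transition state, with the new bond to nitrogen still long. The forecaster judged the carbon-sulfur bond weak and polarizable. It inferred that C7-S3 should change first along the path. The forecaster pictured N8 as a nucleophile tempered by its acyl group. It reasoned that this group should raise the barrier.

For the energies that follow, unless something else is named, barriers are counted from the minimum at the reactant end of the path and given in electronic energy, in the gas phase, at B3LYP-D3(BJ)/def2-SVP. For the bonds, the bond orders are of Wiberg's kind, in the IAO basis and the charges are IAO charges.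

Look at C4-N8 and C7-S3 on the way up: 26% into the stretch of the path in which the bonds change, the electronic energy at B3LYP-D3(BJ)/def2-SVP in the gas phase stands at 9.6 kcal/mol above the minimum at the reactant end of the path; C4-N8 is 2.56 Å long (bond order 0.10), C7-S3 is 2.10 Å long (0.69). Where does the transition state lie? The transition state is reached at 49% of the stretch of the path in which the bonds change. C4-N8 and C7-S3 are again the bonds to read: 50% into the stretch of the path in which the bonds change, the electronic energy at B3LYP-D3(BJ)/def2-SVP in the gas phase stands at 13.0 kcal/mol above the minimum at the reactant end of the path; C4-N8 is 2.29 Å long (bond order 0.27), C7-S3 is 2.43 Å long (0.41).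

Do the two bonds change together or one after the other? C7-S3 reaches half of its change at 46% of the stretch of the path in which the bonds change, and C4-N8 reaches half of its change at 67% of that stretch. C7-S3 is further along than C4-N8 at the transition state. As to the sequence, the blind forecast that C7-S3 would change before C4-N8 along the path holds: along the path C4-N8 lags behind C7-S3. The blind forecast that the transition state would be early does not hold: at the transition state the two forming and breaking bonds stand, on average, at 40% of their change in bond order; under 40% counts as early and over 60% as late, so it is central; the per cent of the stretch measures something else, the place on the way.

How high is the climb? The calculation arrives at a 23.6 kcal/mol barrier in electronic energy above the minimum at the reactant end of the path at ωB97M-V/def2-TZVP//B3LYP-D3(BJ)/def2-SVP in the gas phase. The climb on the path itself amounts to a 13.0 kcal/mol barrier in electronic energy above the minimum at the reactant end of the path at B3LYP-D3(BJ)/def2-SVP in the gas phase. The blind forecast of 20.0 kcal/mol for the barrier in electronic energy above the minimum at the reactant end of the path at B3LYP-D3(BJ)/def2-SVP in the gas phase came out 7.0 kcal/mol too high. For the shape of the path, the blind forecast that the path would run in one stage holds: the path runs in one stage.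

From the point at 50% of the stretch of the path in which the bonds change, the energy has 35.8 kcal/mol yet to fall to the minimum at the product end of the path. The calculation gives a reaction energy that comes to -22.8 kcal/mol in electronic energy between the minima at the two ends of the path at B3LYP-D3(BJ)/def2-SVP in the gas phase. Oxidised sulfur needs a larger basis than def2-SVP. This step's reaction energy is better taken from ωB97M-V/def2-TZVP, which on the same geometries gives -16.6 kcal/mol.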